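Which bonds change in `CO[C:2]1=[CH:6][CH:8]=[C:7](C)[CH2:9][S:3](=O)(=O)[CH2:1]1>>CO[C:2](/[CH:6]=[CH:8]\[C:7](C)=[CH2:9])=[CH2:1].O=[S:3]=O`, and how high is the barrier of the step? C9-S3 and C1-S3 have to break, and no bond forms between atoms that are unbonded in the reactant. As drawn, from left to right, this step is a cheletropic loss of sulfur dioxide from a 2,7-dihydrothiepine 1,1-dioxide to a hexa-1,3,5-triene whose middle double bond is cis along the chain. The reactant is a seven-membered ring of C1, C2, C6, C8, C7, C9 and S3. S3 is the sulfonyl sulfur: it bears two oxygens and is bonded to the two methylene carbons C1 and C9. Next to C1 stands C2, which carries the methoxy group and a double bond to C6. Next to C9 stands C7, which carries the methyl group and a double bond to C8. C6 and C8 each bear one hydrogen and are joined by a single bond, and the diene of the ring runs from C2 to C7. S3 leaves with its two oxygens as sulfur dioxide. C2-C1 rises to a double bond, C9-C7 rises to a double bond and C8-C6 rises to a double bond. C6-C2 drops to a single bond, and C7-C8 drops to a single bond. C1 and C9 now are the methylene ends of an open chain. The geometries come from B3LYP-D3(BJ)/def2-SVP; the barriers, electronic energies in the gas phase, count from the reactant at its lowest located minimum. The barrier of this step: 33.6 kcal/mol at M06-2X/def2-TZVP; 36.2 kcal/mol at ωB97M-V/def2-TZVP; the move, +2.6 kcal/mol. The class's own record, 109 steps computed alike: a median move of +2.7 kcal/mol, eight of ten from +2.5 kcal/mol to +3.0 kcal/mol: this step lies inside that span. Take the barrier at M06-2X/def2-TZVP of a next step computed alike and add the median of its class; the barrier at ωB97M-V/def2-TZVP should lie within 0.3 kcal/mol of that: it held in eight of ten or more of these steps. On this step itself the barrier at M06-2X/def2-TZVP lies 2.6 kcal/mol from the one at ωB97M-V/def2-TZVP; the median added brings it to 36.3 kcal/mol, 0.1 kcal/mol away: within the allowance. The 109 steps counted do not include this step.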